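`C[c:1]1[n:11][n:3][cH:9][n:10][n:6]1.CCOC(=O)/[CH:5]=[CH:8]/C>>CCOC(=O)[C@H:5]1[C@@:1]2(C)[N:11]=[N:3][C@H:9]([N:10]=[N:6]2)[C@@H:8]1C`

`C[c:1]1[n:11][n:3][cH:9][n:10][n:6]1.C/[CH:5]=[CH:8]/C>>C[C@@:1]12[N:11]=[N:3][C@@H:9]([N:10]=[N:6]1)[C@@H:8](C)[C@@H:5]2C`

The pair shown is made of two reactions of a single class: each time, from left to right as drawn, a Diels-Alder reaction of an azine with an alkene or allene.

Both reactions start from the same ring on the left-hand side, the six-membered azine of C1, N11, N3, C9, N10 and N6, which carries a methyl group on C1 and a hydrogen on C9. Its partner in each case is an open-chain alkene with the double bond C5-C8 and a methyl group on C8. On the right-hand side of each reaction stands one bicyclic product, which holds every atom of the left-hand side. C1 and C9 are its bridgeheads, linked by three bridges of two atoms each: N11-N3, N6-N10 and C5-C8. Two new bonds stand there that the left-hand side lacks: C1-C5 and C9-C8. C5-C8 drops to a single bond. Within the former azine ring, C1-N6, C1-N11, N10-C9 and N3-C9 each drop to a single bond, while N6-N10 and N11-N3 each rise to a double bond.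

The one group that changes is the substituent on C5: the ethoxycarbonyl member has an ethoxycarbonyl group there, bonded through its carbonyl carbon, and the methyl member has a methyl group. On the left-hand side this group sits at one end of the double bond C5-C8, on an atom whose bonds change. On the right-hand side it stands on the same atom, C5, which is now bonded to C1 and C8 and so lies next to the bridgehead C1.

Both reaction energies are defined alike: the difference between the separate, relaxed molecules of the two sides, with the left-hand side subtracted; gas phase and electronic energy are common to the four reaction energies; which member has the lower, that is the more negative, reaction energy is said only for differences above 1.0 kcal/mol; structures are not part of the comparison: reactants and products are those optimised at B3LYP-D3(BJ)/def2-SVP for both levels.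

At B3LYP-D3(BJ)/def2-SVP, -18.7 kcal/mol is computed as the reaction energy of the ethoxycarbonyl member, -21.5 kcal/mol as that of the methyl member; the methyl member's reaction energy is the lower of the two, by 2.8 kcal/mol.

For the reaction energy at ωB97M-V/def2-TZVP the calculation returns -22.1 kcal/mol for the ethoxycarbonyl member and -25.3 kcal/mol for the methyl member; the methyl member's reaction energy is the lower of the two, by 3.2 kcal/mol.

Run the methyl member's reaction forwards and the ethoxycarbonyl member's backwards, on paper: the energy of that exchange is the methyl member's reaction energy less the ethoxycarbonyl member's.

Between B3LYP-D3(BJ)/def2-SVP and ωB97M-V/def2-TZVP the shifts in reaction energy are -3.4 kcal/mol for the ethoxycarbonyl member, -3.8 kcal/mol for the methyl member; with its sign, the difference is -2.8 kcal/mol before and -3.2 kcal/mol after the change, 0.4 kcal/mol apart.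

Within the class (319 counted pairs from 277 reactions), a reaction energy shifts by 3.7 kcal/mol in the median, a difference by 0.6 kcal/mol (sizes only); eight in ten differences change by 1.2 kcal/mol at most; a lower member is named at B3LYP-D3(BJ)/def2-SVP in 233 pairs; at ωB97M-V/def2-TZVP that member stays lower in 198, gives way in 1, and the call is too close in 34; this pair was itself counted for the class.

Given a further pair from this class, the difference at B3LYP-D3(BJ)/def2-SVP serves as the estimate at ωB97M-V/def2-TZVP, to within 1.2 kcal/mol eight times out of ten; in 198 of the 233 ranked pairs the lower member stays the same; a difference changes by 0.6 kcal/mol in the median, a reaction energy on its own shifts by 3.7 kcal/mol: at least twice as much; agreement between the two settings is counted; the accuracy of either level is a separate matter.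

This pair: a change of 0.4 kcal/mol in the difference, within the 1.2 kcal/mol that covers eight pairs in ten; and the methyl member keeps the lower reaction energy from B3LYP-D3(BJ)/def2-SVP to ωB97M-V/def2-TZVP.

How often such an estimate holds was counted on some computed cases of the class; for further cases it may hold less often.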